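Which bonds have to be made and broken in `CC[N+:3](=[CH2:8])[O-:4].CC(=O)[C:5]#[CH:9]>>CC[N:3]1[CH2:8][C:5](C(C)=O)=[CH:9][O:4]1`, and what does each side of this step look like?

Two bonds have to be made, C8-C5 and O4-C9, and none of the drawn bonds has to be broken outright. The step drawn here, read from left to right, is a 1,3-dipolar cycloaddition of a nitrone to an alkyne.

Take the left side. One molecule, `[CH2:8]=[N+:3]([O-:4])CC`, is the nitrone: N3 carries a formal positive charge, an ethyl group and a double bond to the methylene carbon C8, and its single bond to O4 ends on an oxygen with a formal negative charge. The other molecule, `[CH:9]#[C:5]C(C)=O`, is a terminal alkyne: C5 and C9 are joined by a triple bond, C5 bears an acetyl group and C9 bears one hydrogen.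

On the right side stands one molecule, `CC[N:3]1[CH2:8][C:5](C(C)=O)=[CH:9][O:4]1`, with no formal charges. The new bonds join the acetyl-bearing carbon C5 to the methylene carbon C8, and the hydrogen-bearing carbon C9 to the oxygen O4, and a five-membered ring closes through N3, C8, C5, C9 and O4. C8-N3 drops to a single bond, and C5-C9 drops to a double bond.

Reaction energies are differences between the separate, relaxed molecules of the two sides; electronic energies in the gas phase are used throughout; both levels are run on one set of geometries, from B3LYP-D3(BJ)/def2-SVP. This step's reaction energy reads -58.2 kcal/mol at B3LYP-D3(BJ)/def2-SVP and -51.0 kcal/mol at B3LYP-D3(BJ)/def2-TZVP: a shift of +7.2 kcal/mol. Over 416 counted steps of this class, the shift has its median at +7.6 kcal/mol; +6.4 kcal/mol to +8.9 kcal/mol holds eight of ten; this step is among those counted and lies inside that span. With a further step of this class in hand, the estimate of the reaction energy at B3LYP-D3(BJ)/def2-TZVP is the value at B3LYP-D3(BJ)/def2-SVP plus 7.6 kcal/mol, usually to within 1.3 kcal/mol, that span's farthest reach from its median; the margin tells how well the one level can stand in for the other in this class, not how accurate either is. For this step the rule yields -58.2 kcal/mol plus 7.6 kcal/mol, that is -50.6 kcal/mol; at B3LYP-D3(BJ)/def2-TZVP the calculation gives -51.0 kcal/mol; the two values lie 0.4 kcal/mol apart, inside the margin.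

How often such an estimate holds was counted on some computed cases of the class; for further cases it may hold less often.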